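In `C[C@H:4]([CH:6]=O)[CH2:2][NH2:1]`, C4 carries a methyl group, one hydrogen, the formyl carbon C6 and the methylene carbon C2. C2 in turn carries the amino nitrogen N1 with its two hydrogens, and C6 bears the aldehyde oxygen and one hydrogen. The chain runs from N1 through C2 and C4 to C6, with the amino group at one end and the aldehyde carbon at the other.

What has to change? The whole reaction is `C[C@H:4]([CH:6]=O)[CH2:2][NH2:1]>>C[CH:4]=[CH2:2].O=[CH:6][NH2:1]`. N1-C6 forms, C4-C6 breaks, C2-N1 breaks, and C4-C2 rises to a double bond. The oxygen stays on C6 and the methyl group stays on C4. No hydrogen changes its partner in the drawn equation. Propene and formamide leave as two separate molecules, and at the transition state the reacting atoms N1, C2, C4 and C6 form a ring of four atoms.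

What would one expect from these structures? The forecaster reasoned that the lone pair of N1 should attack the carbonyl carbon C6. Tetrahedral character at C6 should build up and push electron density onto the oxygen. The forecaster expected C4-C6 to give way once N1 was bound to C6. C2-N1 was expected to break only after C4 was freed. The forecaster argued that carbanionic character at C4 would push C2 off the nitrogen. Such staggering should give a path in two stages. The transition state should sit roughly midway along the path. Each of these was expected to add to the barrier: the four-centre ring, the carbon-carbon bond broken next to a carbonyl group, the missing strong leaving group.

Now the path itself, from the reactant end to the product end. Unless something else is named, an energy here is an electronic energy at B3LYP-D3(BJ)/def2-SVP in the gas phase, and a barrier is counted from the minimum at the reactant end of the path. By bond order is meant the Wiberg bond order in the IAO basis, by charge the IAO charge.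

What is there to look at near the start of the stretch? The distance between N1 and C6, which share no bond as drawn, and the two bonds that must go. At 1% of the stretch of the path in which the bonds change the electronic energy at B3LYP-D3(BJ)/def2-SVP in the gas phase is 10.6 kcal/mol above the minimum at the reactant end of the path, with N1-C6 at 2.17 Å (bond order 0.16), C4-C6 at 1.54 Å (0.94), C2-N1 at 1.47 Å (1.01).

Where on the path is the saddle point, and what do the three bonds look like there? The transition state lies at 57% of the stretch of the path in which the bonds change. At 57% of the stretch of the path in which the bonds change the electronic energy at B3LYP-D3(BJ)/def2-SVP in the gas phase is 59.5 kcal/mol above the minimum at the reactant end of the path, with N1-C6 at 1.54 Å (bond order 0.83), C4-C6 at 1.89 Å (0.51), C2-N1 at 1.97 Å (0.46). The blind forecast that the transition state would be central holds: judged by how far the bond changes have come, the transition state is central.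

How high is this saddle point? The calculation gives a barrier of 59.5 kcal/mol in electronic energy above the minimum at the reactant end of the path at B3LYP-D3(BJ)/def2-SVP in the gas phase. Right beside it stands a barrier of 63.9 kcal/mol in electronic energy above the minimum at the reactant end of the path at ωB97M-V/def2-TZVP//B3LYP-D3(BJ)/def2-SVP in the gas phase. The blind forecast of 52.0 kcal/mol for the barrier in electronic energy above the minimum at the reactant end of the path at B3LYP-D3(BJ)/def2-SVP in the gas phase lies 7.5 kcal/mol under the calculated value.

How are the three bond changes spaced along the path? Each bond can be timed by its place in the stretch. N1-C6 is half changed at 38% of the stretch of the path in which the bonds change; C4-C6 is half changed at 58% of that stretch; C2-N1 is half changed at 55% of that stretch. In the calculation, along the path N1-C6 changes before C4-C6. For the two bonds that break, the sequence is the next matter. The blind forecast that C4-C6 would change before C2-N1 along the path stays open: the calculation does not settle it. As for the form of the whole path, the forecast that the path would run in two stages does not hold: the path has a single stage.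

What remains of the two breaking bonds past the saddle point? The same three distances are the ones to read, with the eye on the atoms that are parting. At 75% of the stretch of the path in which the bonds change the electronic energy at B3LYP-D3(BJ)/def2-SVP in the gas phase is 45.2 kcal/mol above the minimum at the reactant end of the path, with N1-C6 at 1.47 Å (bond order 0.96), C4-C6 at 2.18 Å (0.16), C2-N1 at 2.21 Å (0.11). The point at 75% of that stretch is not the path's end: its energy stands 45.3 kcal/mol above the minimum at the product end of the path. The whole step has a reaction energy of -0.1 kcal/mol in electronic energy between the minima at the two ends of the path at B3LYP-D3(BJ)/def2-SVP in the gas phase.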